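The forecaster thought of a hydride shift on seeing the two structures. I start where it started, with what is drawn. The reactant is `CC(C)(C)C(=O)CO`, the product `CC(C)(C)C(O)C=O`. The labelled reaction is `CC(C)(C)[C:1](=[O:8])[CH2:6][OH:3]>>CC(C)(C)[CH:1]([OH:8])[CH:6]=[O:3]`. C1 carries the tert-butyl group and the carbonyl oxygen O8. C6 sits next to C1 and carries O3 and H6. Four bonds to hydrogen change. C1-H6 forms. C6-H6 breaks. O8-H3 forms. O3-H3 breaks. The carbon-carbon link between C1 and C6 stays.

Now the forecaster's reasoning. The forecaster pictured H6 crossing from C6 to C1 as a hydride while H3 would pass from O3 to O8. It reasoned that, with no catalyst at hand, both transfers should happen in a single event. The forecaster judged that a bridging hydrogen between two neighbouring carbons should be costly. It thought the proton would have to span two oxygens held apart by the carbon skeleton. The forecaster held that the tert-butyl group would do nothing much for the partial charges at the saddle point. From all this it expected a high barrier.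

On the position, the forecaster assumed that ketone and aldehyde would lie close in energy, so the saddle point should be central. It expected H6 to stand nearly midway between C6 and C1. It expected H3 to stand between the two oxygens and to remain somewhat closer to O3.

I commit to the questions before I look. Where are the two hydrogens at the saddle point? How far has each bond gone? How high is the climb?

Geometry is my starting point. The reacting atoms form a ring of six atoms at the transition state. There the calculation gives lengths of 1.56 Å for C1-H6 and 1.07 Å for O8-H3 and 1.32 Å for C6-H6 and 1.54 Å for O3-H3 at the transition state. For reference, the calculation puts O3-H3 at 0.98 Å at the reactant end of the path and C6-H6 at 1.11 Å. The saddle point has a single imaginary frequency of 984i cm-1. I ask which stretches carry that mode. By the calculation, of the stretching of the four forming and breaking bonds in the imaginary mode, C1-H6 makes up 38%, and of the stretching of the four forming and breaking bonds in the imaginary mode, O8-H3 makes up 9%.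

Next, how far each bond has gone. A convention is needed: bond orders are Wiberg bond orders in the IAO basis and charges are IAO charges, at B3LYP-D3(BJ)/def2-SVP. For the proton, the calculation says that O3-H3 has covered 76% of the way to its product bond order at the transition state, and that O8-H3 has covered 74% of the way to its product bond order. For the other hydrogen it says that C6-H6 has covered 45% of the way to its product bond order, and that C1-H6 has covered 33% of the way to its product bond order. I take the overall figure as the calculation has it: on average the four forming and breaking bonds stand at 57% of their change in bond order. As for the sequence, along the path O3-H3 and O8-H3 change together, and along the path O3-H3 changes before C1-H6. On the shape of the path, the path runs in one stage.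

Now the energies. One convention covers them: unless something else is named, an energy here is an electronic energy at ωB97M-V/def2-TZVP on geometries from B3LYP-D3(BJ)/def2-SVP in the gas phase, and a barrier is counted from the minimum at the reactant end of the path. The calculation gives a 43.5 kcal/mol barrier in electronic energy above the minimum at the reactant end of the path at ωB97M-V/def2-TZVP//B3LYP-D3(BJ)/def2-SVP in the gas phase. Between the two ends it gives a reaction energy of 3.3 kcal/mol in electronic energy between the minima at the two ends of the path at ωB97M-V/def2-TZVP//B3LYP-D3(BJ)/def2-SVP in the gas phase.

I go through the guesses one by one. On the climb: the blind forecast of 52.0 kcal/mol for the barrier in electronic energy above the minimum at the reactant end of the path at ωB97M-V/def2-TZVP//B3LYP-D3(BJ)/def2-SVP in the gas phase came out 8.5 kcal/mol too high. On where the saddle point lies: the blind forecast that the transition state would be central holds: the saddle point is central. On the new bond to carbon: the blind forecast of 1.38 Å for C1-H6 at the transition state came out 0.18 Å too short. On the bond from the hydroxyl oxygen to its proton: the forecast of 1.20 Å for O3-H3 came out 0.34 Å too short.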